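Follow the step `CC[C:7]#[N+:2][CH2-:4].CCC/[CH:8]=[CH:6]\C>>CCC[C@@H:8]1[CH2:4][N:2]=[C:7](CC)[C@@H:6]1C` along its path and say where its transition state lies, how high it stands and how its two new bonds change.

Two bonds have to be made, C7-C6 and C4-C8, and none has to be broken; C6-C8 drops to a single bond, and C7-N2 drops from a triple to a double bond. As drawn, from left to right, this step is a 1,3-dipolar cycloaddition of a nitrile ylide to an alkene. One partner is `CC[C:7]#[N+:2][CH2-:4]`: C7 bears the ethyl group and is joined to N2, and N2 is joined to the methylene end C4; N2 carries the formal positive charge and C4 the formal negative one. The other partner is `CCC/[CH:8]=[CH:6]\C`: C6 bears the methyl group, C8 bears the propyl group, and the two are joined by the double bond. The new bonds tie C7 to C6 and C4 to C8, across the chain of C7, N2 and C4. The product `CCC[C@@H:8]1[CH2:4][N:2]=[C:7](CC)[C@@H:6]1C` is neutral as drawn and holds a five-membered ring with one nitrogen atom. In that molecule the ethyl group still stands on C7, the methyl group on C6 and the propyl group on C8.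

Unless the sentence names something else, read every energy as electronic energy at B3LYP-D3(BJ)/def2-SVP in the gas phase and every barrier as measured from the complex of the two partners. The bond orders are of Wiberg's kind, in the IAO basis. The pairs to watch in the calculation are C7 with C6 and C4 with C8: at 26% of the stretch of the path in which the bonds change, the electronic energy at B3LYP-D3(BJ)/def2-SVP in the gas phase is 10.5 kcal/mol above the complex of the two partners, with C7-C6 at 2.52 Å (bond order 0.14), C4-C8 at 2.71 Å (0.13).

Where on this stretch does the transition state lie? The transition state is reached at 38% of the stretch of the path in which the bonds change. How high does it stand? In the calculation it carries a barrier of 11.5 kcal/mol above the complex of the two partners, in electronic energy at B3LYP-D3(BJ)/def2-SVP in the gas phase. Right beside that barrier stands a barrier of 12.6 kcal/mol above the complex of the two partners, in electronic energy at ωB97M-V/def2-TZVP//B3LYP-D3(BJ)/def2-SVP in the gas phase.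

How far have C7-C6 and C4-C8 come at that point? The two forming bonds have made 24% of their change in bond order at the transition state, on average: by that measure (under 40% early, over 60% late) it is early; where it lies on the way, in per cent of the stretch, is another measure. Is either of the two further on there? C7-C6 and C4-C8 are about equally far along at the transition state.

Do C7-C6 and C4-C8 change together along the stretch, or one after the other? Along the path C4-C8 and C7-C6 change together. By which point has each of the two gone through half of its change? C7-C6 has made half of its change by 56% of the stretch of the path in which the bonds change, and C4-C8 has made half of its change by 55% of that stretch. The path runs in one stage.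

Now take C7-C6 and C4-C8 once more: at 100% of the stretch of the path in which the bonds change, the electronic energy at B3LYP-D3(BJ)/def2-SVP in the gas phase is 48.1 kcal/mol below the complex of the two partners, with C7-C6 at 1.73 Å (bond order 0.91), C4-C8 at 1.65 Å (0.95). The path goes on beyond the point at 100% of that stretch: the energy there is still 16.1 kcal/mol above the minimum at the product end of the path. Across the whole step the calculation gives a -64.2 kcal/mol reaction energy between the minima at the two ends of the path, in electronic energy at B3LYP-D3(BJ)/def2-SVP in the gas phase. With the geometries unchanged, a better level, ωB97M-V/def2-TZVP, gives this step a reaction energy of -72.7 kcal/mol.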